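`C/N=[C:2]1\[O:9][CH2:7][CH2:6]1`

The bonds C2-C6, C7-O9, C6-C7 and C2-O9 are the ones to settle in `C/N=[C:2]1\[O:9][CH2:7][CH2:6]1>>CN=[C:2]=[O:9].[CH2:7]=[CH2:6]`: what happens to each, and how high is the barrier of the step? In this step a carbon-carbon bond breaks, a carbon-oxygen bond breaks, a carbon-carbon single bond becomes a double bond and a carbon-oxygen single bond becomes a double bond; the steps of its class, steps that start from one molecule, taken from two public data sets and computed anew, all share this pattern of bonds between the same elements. The class takes in which changing bonds share an atom and leaves out all else in a structure; in size the members go up to 9 non-hydrogen atoms.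

The reactant `C/N=[C:2]1/[CH2:6][CH2:7][O:9]1` is a single neutral molecule, an oxetane ring whose members run C2, O9, C7, C6 and back to C2. C2 is the ring carbon that carries an exocyclic double bond to nitrogen, and that nitrogen bears a methyl group. C2 has no hydrogen. O9 links C2 to C7 and has no other bond. C6 and C7 are methylene carbons, each with two hydrogens, joined to each other by a single bond. The ring holds two carbon-oxygen bonds: C7-O9 breaks, and C2-O9 rises to a double bond. On the carbon side, C2-C6 breaks and C6-C7 rises to a double bond. The two bonds that break lie on opposite sides of the ring. The products are two molecules. In `CN=[C:2]=[O:9]`, methyl isocyanate, C2 now bears two double bonds, one to nitrogen and the new one to O9, which is a terminal oxygen. In `[CH2:7]=[CH2:6]`, ethene, the new double bond joins C6 and C7.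

The two barriers are taken from the minimum at the reactant end of the path; one level serves throughout, B3LYP-D3(BJ)/def2-SVP, for geometries and harmonic frequencies too; free energies are for an ideal gas at 1 atm, 298.15 K; in this class one molecule passes through the saddle point. To reach a free energy of activation the electronic barrier is corrected for zero-point energy, for thermal enthalpy and, through minus the temperature times its change, for entropy. The electronic barrier of this step, 52.4 kcal/mol, becomes 48.0 kcal/mol in free energy: the correction amounts to -4.4 kcal/mol. The entropy term alone comes to -1.5 kcal/mol: a single molecule keeps its translation and nearly all its rotation on the way to the saddle point. In the 90 steps counted for this class the median correction is -3.5 kcal/mol, four in five from -4.6 kcal/mol to -2.7 kcal/mol; this step's correction lies inside that range. With only the electronic barrier of a further step in hand: take off 3.5 kcal/mol, keep 1.1 kcal/mol as margin; at least four of five counted steps lay inside. Here: 48.9 kcal/mol with the median correction, 48.0 kcal/mol by the calculation: 0.9 kcal/mol apart, inside the margin.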